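What does a nitro group on the migrating ring do to the barrier and to the transition state of an aryl shift from boron to nitrogen?

Both reactants, `C[N:2]([Cl:9])[B-:5]1([c:1]2ccc([N+](=O)[O-])cc2)OCCO1` and `C[N:2]([Cl:9])[B-:5]1([c:1]2ccccc2)OCCO1`, share one core. The boron B5 bears a formal negative charge and carries the aryl ring through C1, the nitrogen N2 and two ring oxygens. N2 carries a methyl group, B5 and the chlorine Cl9. The reaction of the 4-nitrophenyl member is drawn as `C[N:2]([Cl:9])[B-:5]1([c:1]2ccc([N+](=O)[O-])cc2)OCCO1>>C[N:2]([B:5]1OCCO1)[c:1]1ccc([N+](=O)[O-])cc1.[Cl-:9]`, and the phenyl member is drawn the same way. Three bonds change: C1-N2 forms, C1-B5 breaks and N2-Cl9 breaks, and chloride leaves.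

The one change lies on the ring. The phenyl member has a hydrogen on the ring carbon opposite C1, and the 4-nitrophenyl member has a nitro group there. C1 is a reacting atom; the carbon that bears the nitro group is neither a reacting atom nor a neighbour of one.

The forecaster pictured the aryl ring as the nucleophile of this shift. It reasoned that electron density would flow from the ipso carbon toward nitrogen. The forecaster argued that a nitro group would drain density from that very carbon. It reasoned that the nitro group would make the reactant less eager to release the ring. The forecaster expected the transition state to be destabilised as well. It concluded that both effects would push the barrier up for the nitro ring. It expected the phenyl member to have the lower barrier, and it put a figure on the gap.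

Energies are given in electronic energy at ωB97M-V/def2-TZVP//B3LYP-D3(BJ)/ma-def2-SVP (with p functions on hydrogen) in a conductor-like polarizable continuum model of tetrahydrofuran and a barrier is counted from the minimum at the reactant end of the path, unless something else is named; the geometries were optimised in that medium too. The blind forecast that the phenyl member would have the lower barrier holds: the barrier in electronic energy above the minimum at the reactant end of the path at ωB97M-V/def2-TZVP//B3LYP-D3(BJ)/ma-def2-SVP (with p functions on hydrogen) in a conductor-like polarizable continuum model of tetrahydrofuran for the 4-nitrophenyl member, 23.3 kcal/mol, is higher than that for the phenyl member, 20.7 kcal/mol. On the margin between the members, the blind forecast of 4.0 kcal/mol for the gap by which the phenyl member would lie below the other, both barriers taken in electronic energy above the minimum at the reactant end of the path at ωB97M-V/def2-TZVP//B3LYP-D3(BJ)/ma-def2-SVP (with p functions on hydrogen) in a conductor-like polarizable continuum model of tetrahydrofuran, came out 1.4 kcal/mol too large, which counts as a hit. In the calculation, the barrier in electronic energy above the minimum at the reactant end of the path at ωB97M-V/def2-TZVP//B3LYP-D3(BJ)/ma-def2-SVP (with p functions on hydrogen) in a conductor-like polarizable continuum model of tetrahydrofuran of the 4-nitrophenyl member lies 2.6 kcal/mol above that of the phenyl member.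

Each transition state comes next. The ring carries the change. The bonds to ask about next are those at C1.

C1-N2 is the new bond. The optimised structures show a C1-N2 distance of 2.16 Å at the transition state of the 4-nitrophenyl member beside a C1-N2 distance of 2.19 Å at the transition state of the phenyl member. C1-B5 is lost at the same carbon. Here the structures have a C1-B5 distance of 1.76 Å at the transition state of the 4-nitrophenyl member beside a C1-B5 distance of 1.73 Å at the transition state of the phenyl member.

N2-Cl9 breaks as chloride leaves. The bond orders are of Wiberg's kind, in the IAO basis, at B3LYP-D3(BJ)/ma-def2-SVP (with p functions on hydrogen). The two members are about the same in the N2-Cl9 distance, the mean share of their change in bond order that the three forming and breaking bonds have made and the synchronicity, all at the transition state. The transition state is early in both members.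

Inside each member the bonds can be set against one another. N2-Cl9 is further along than C1-N2 at the transition state of the phenyl member, and at the transition state of the phenyl member, N2-Cl9 is further along than C1-B5. N2-Cl9 is further along than C1-N2 at the transition state of the 4-nitrophenyl member, and N2-Cl9 is further along than C1-B5 at the transition state of the 4-nitrophenyl member.

At the far end of the step chloride has gone, and the reaction energy in electronic energy between the minima at the two ends of the path at ωB97M-V/def2-TZVP//B3LYP-D3(BJ)/ma-def2-SVP (with p functions on hydrogen) in a conductor-like polarizable continuum model of tetrahydrofuran for the phenyl member, -66.0 kcal/mol, and that for the 4-nitrophenyl member, -66.6 kcal/mol, are about the same.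

The method that optimised the structures gives a barrier of 10.6 kcal/mol in electronic energy above the minimum at the reactant end of the path at B3LYP-D3(BJ)/ma-def2-SVP (with p functions on hydrogen) in a conductor-like polarizable continuum model of tetrahydrofuran for the phenyl member. For the nitro ring it gives a barrier of 13.4 kcal/mol in electronic energy above the minimum at the reactant end of the path at B3LYP-D3(BJ)/ma-def2-SVP (with p functions on hydrogen) in a conductor-like polarizable continuum model of tetrahydrofuran for the 4-nitrophenyl member.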